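Here is the step as drawn: `C[Si](C)(C)[C:4]([N-:1][N+:6]#[C:8]C)=[C:7](C)[CH3:10]>>C[Si](C)(C)/[C:4](=[N:1]/[N:6]=[CH:8]/C)[C:7](C)=[CH2:10]`. What sits at the reacting atoms? C8 carries a methyl group, C10 is one of two methyl carbons on C7, and C4, the neighbour of C7, carries a trimethylsilyl group. As drawn, from left to right, this step is a [1,6] shift of hydrogen from a methyl group, cis to the dipole on the far carbon of the vinyl group, to the nitrile carbon of an N-vinyl nitrile imine, giving an azine. This shift is one of two rival steps of this nitrile imine, and this calculation does not show it to beat the other, ring closure to a 4H-pyrazole. What does the reactant look like? C8, N6 and N1 make up the nitrile imine chain, with a formal positive charge on N6 and a formal negative charge on N1, and N1 is bonded to C4, which is double-bonded to C7. Which bonds change? H10 passes from C10 to C8: H10-C10 breaks and H10-C8 forms. C10-C7 rises to a double bond, C7-C4 drops to a single bond, and C4-N1 rises to a double bond. N6-C8, a triple bond in the reactant, is a double bond in the product. And the product? You have an azine with no formal charges: C8 bears the former H10, C10 is a methylene end on C7, and N1 and N6 link the two carbon-nitrogen double bonds. Each barrier stands above the reactant at its lowest located minimum; all barriers rest on electronic energies from B3LYP-D3(BJ)/def2-SVP; nothing was optimised in a solvent model: the gas-phase geometries are kept, and the energy in such a model is computed on them as they are. In the gas phase this step's barrier is 21.2 kcal/mol; in a conductor-like polarizable continuum model of acetonitrile it is 20.8 kcal/mol; that makes a shift of -0.4 kcal/mol. Among the steps counted for the class, 99 in all, the same change of medium shifts the barrier by -0.7 kcal/mol in the median, and by -1.1 kcal/mol to -0.3 kcal/mol in eight of ten; this step does not belong to those counted and lies within that span. When a further step of the class is taken up, to get the barrier in the conductor-like model of acetonitrile, take 0.7 kcal/mol off the one in the gas phase, plus or minus 0.4 kcal/mol, the span's greatest distance from the median; the margin takes up the spread of the shift: how near a continuum model comes to a real solvent is another matter; with 0.4 kcal/mol of margin on 0.7 kcal/mol, eight cases of ten share the sign of the shift, while its size runs from -1.1 kcal/mol to -0.3 kcal/mol: which way is settled, how far is not. For the step at hand, 21.2 kcal/mol less 0.7 kcal/mol gives 20.5 kcal/mol, and the calculation in the conductor-like model of acetonitrile has 20.8 kcal/mol, and that leaves 0.3 kcal/mol, inside the margin; the barrier in the gas phase, left as it is, lies 0.4 kcal/mol from the value computed in the conductor-like model of acetonitrile.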